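`COC(=O)c1ccc([C:6]#[N+:3][CH-:1][C:2](C)=[CH2:9])cc1>>COC(=O)c1ccc([C:6]2=[N:3][CH:1]=[C:2](C)[CH2:9]2)cc1`

`C[C:2](=[CH2:9])[CH-:1][N+:3]#[C:6]c1cccc([N+](=O)[O-])c1>>C[C:2]1=[CH:1][N:3]=[C:6](c2cccc([N+](=O)[O-])c2)[CH2:9]1`

Read from left to right, both reactions drawn here are of one class: each is a 1,5-electrocyclisation of a C-vinyl nitrile ylide.

The single change between the two structures is the aryl group on C6. The 4-(methoxycarbonyl)phenyl member carries a benzene ring with a methyl ester group para to the ring carbon bonded to C6, and the 3-nitrophenyl member carries a benzene ring with a nitro group meta to that ring carbon. In each member the aryl ring is bonded directly to C6, an atom of the new bond, and the ester or nitro group stands on the ring, away from the reacting atoms. The rest of the two reactants is identical. C6 is joined by a triple bond to N3, which carries a formal positive charge. N3 is bonded to C1, a carbon with one hydrogen and a formal negative charge. C1 is bonded to C2, which bears a methyl group and a double bond to the terminal methylene carbon C9. In both reactions this open chain closes through one new bond, C6-C9, and no bond breaks. C2-C9 drops to a single bond, C1-C2 rises to a double bond, and C6-N3 is drawn triple in the reactant and double in the product. Each product is a neutral five-membered ring containing one nitrogen. Its ring runs through C6, N3, C1, C2 and C9, with the aryl group on C6 and the methyl group on C2.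

For either member a barrier is the height above the reactant at its lowest located minimum; both kinds of energy are computed on one set of geometries, optimised at B3LYP-D3(BJ)/def2-SVP, with the harmonic frequencies from there; which barrier is the lower is said only for gaps over 1.0 kcal/mol; all barriers here come from one level, B3LYP-D3(BJ)/def2-SVP, in the gas phase; zero-point-corrected means that the zero-point energy of the harmonic vibrations is added to the electronic energy.

The barriers in electronic energy are 12.6 kcal/mol for the 4-(methoxycarbonyl)phenyl member and 11.2 kcal/mol for the 3-nitrophenyl member: the two lie 1.4 kcal/mol apart, and the 3-nitrophenyl member has the lower barrier.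

In the zero-point-corrected energy the calculation gives 12.2 kcal/mol for the 4-(methoxycarbonyl)phenyl member and 10.8 kcal/mol for the 3-nitrophenyl member: the 3-nitrophenyl member has the lower barrier, by 1.4 kcal/mol.

Going from electronic energy to the zero-point-corrected energy, the barrier of the 4-(methoxycarbonyl)phenyl member moves by -0.4 kcal/mol, that of the 3-nitrophenyl member by -0.4 kcal/mol; the gap, the 3-nitrophenyl member's barrier less the 4-(methoxycarbonyl)phenyl member's, stays at -1.4 kcal/mol: unchanged to the tenth.

Among 112 counted pairs that 98 reactions of the class form, the median size of a barrier's move is 0.4 kcal/mol, that of a gap's move 0.1 kcal/mol; 0.3 kcal/mol or less is the move of eight gaps in ten; among the 57 pairs with a called gap in electronic energy the order is the same in the zero-point-corrected energy for 54, the other way round for none and too close to call for 3; the count takes in this pair too.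

If a further pair of this class is in question, the estimate of the gap in the zero-point-corrected energy is the gap in electronic energy, to within 0.3 kcal/mol in eight cases of ten; a barrier by itself moves by 0.4 kcal/mol in the median, at least twice as far as a gap (0.1 kcal/mol); how true the harmonic treatment is lies outside these numbers.

With 0.0 kcal/mol, the move of this pair's gap lies within the allowance of 0.3 kcal/mol; the 3-nitrophenyl member has the lower barrier in electronic energy and in the zero-point-corrected energy alike: the order holds.

How often such an estimate holds was counted on some computed cases of the class; for further cases it may hold less often.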